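Two bonds have to be made in `C1C[N+:9]([O-:7])=[CH:8]C1.CCCC[C:5]#[CH:6]>>CCCC[C:5]1=[CH:6][C@H:8]2CCC[N:9]2[O:7]1`: C8-C6 and O7-C5. On the left, C8 is joined to N9 by a double bond and carries one hydrogen, O7 is bonded to N9 and bears the negative formal charge, and N9 bears the positive one. C5 carries the butyl chain and C6 the terminal hydrogen. C8-N9 drops to a single bond, and C6-C5, triple on the left, is double on the right. No bond is drawn as broken outright, no atom leaves, and the product carries no formal charges. The step drawn here, read from left to right, is a 1,3-dipolar cycloaddition of a nitrone to an alkyne.

At the saddle point the reacting atoms C5, C6, C8, N9 and O7 form a ring of five atoms. The saddle point and the minima on both sides were optimised at B3LYP-D3(BJ)/def2-SVP, and every other level named below is a single point on those structures. How high is the barrier at that level, and how far does the number differ at the others? What does each level give for the energy between the two sides? The setting, unless another is named: electronic energy, B3LYP-D3(BJ)/def2-SVP, the gas phase, with a barrier measured from the separated molecules.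

Two levels keep the functional of the geometry's level and carry another basis set. For the first of them, in electronic energy in the gas phase, the change from B3LYP-D3(BJ)/def2-SVP to B3LYP-D3(BJ)/6-31G(d)//B3LYP-D3(BJ)/def2-SVP moves the barrier, counted from the separated molecules, by 0.4 kcal/mol: the two values count as about the same. For the second, in electronic energy in the gas phase, the change from B3LYP-D3(BJ)/def2-SVP to B3LYP-D3(BJ)/def2-TZVP//B3LYP-D3(BJ)/def2-SVP raises the barrier, counted from the separated molecules, by 4.6 kcal/mol. Three levels carry another functional. For the one that also carries another basis set, in electronic energy in the gas phase, the change from B3LYP-D3(BJ)/def2-SVP to M06-2X/def2-TZVP//B3LYP-D3(BJ)/def2-SVP raises the barrier, counted from the separated molecules, by 6.3 kcal/mol. For the two on the basis set of the geometry's level, in electronic energy in the gas phase, the change from B3LYP-D3(BJ)/def2-SVP to PBE0-D3(BJ)/def2-SVP//B3LYP-D3(BJ)/def2-SVP lowers the barrier, counted from the separated molecules, by 1.4 kcal/mol, and in electronic energy in the gas phase, the change from B3LYP-D3(BJ)/def2-SVP to ωB97X-D/def2-SVP//B3LYP-D3(BJ)/def2-SVP raises the barrier, counted from the separated molecules, by 2.5 kcal/mol.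

What are the barriers themselves? One set of structures, the saddle point and the minima on both sides as optimised at B3LYP-D3(BJ)/def2-SVP, gives a barrier in electronic energy above the separated molecules in the gas phase of 8.3 kcal/mol at B3LYP-D3(BJ)/def2-SVP, 7.9 kcal/mol at B3LYP-D3(BJ)/6-31G(d), 12.9 kcal/mol at B3LYP-D3(BJ)/def2-TZVP, 14.6 kcal/mol at M06-2X/def2-TZVP, 6.9 kcal/mol at PBE0-D3(BJ)/def2-SVP and 10.8 kcal/mol at ωB97X-D/def2-SVP.

Now the two sides of the step. The geometry's own level gives a reaction energy of -50.9 kcal/mol in electronic energy between the separate, relaxed molecules of the two sides at B3LYP-D3(BJ)/def2-SVP in the gas phase. The two levels with another basis set give a reaction energy of -52.7 kcal/mol in electronic energy between the separate, relaxed molecules of the two sides at B3LYP-D3(BJ)/6-31G(d)//B3LYP-D3(BJ)/def2-SVP in the gas phase and a reaction energy of -43.1 kcal/mol in electronic energy between the separate, relaxed molecules of the two sides at B3LYP-D3(BJ)/def2-TZVP//B3LYP-D3(BJ)/def2-SVP in the gas phase. The level with both another functional and another basis set gives a reaction energy of -48.6 kcal/mol in electronic energy between the separate, relaxed molecules of the two sides at M06-2X/def2-TZVP//B3LYP-D3(BJ)/def2-SVP in the gas phase. The remaining two levels give a reaction energy of -57.7 kcal/mol in electronic energy between the separate, relaxed molecules of the two sides at PBE0-D3(BJ)/def2-SVP//B3LYP-D3(BJ)/def2-SVP in the gas phase and a reaction energy of -55.9 kcal/mol in electronic energy between the separate, relaxed molecules of the two sides at ωB97X-D/def2-SVP//B3LYP-D3(BJ)/def2-SVP in the gas phase.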